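The forecaster could see the structures and the bonds that change, and it could see no number from the calculation. Here is the step as drawn:

`C/C(=C/C)C(=O)O[C@H]1[C@@]2(C)[C@@H:3]([C@:2]([O:5][C:9](C)=[O:7])(C(C)C)C1)CC[C@@]1(C)O[C@H]1[C@H]2O>>C[C@@]12CC[C:3]3=[C:2](C[C@@H](OC(=O)/C(=C\C)C)[C@]3(C)[C@H](O)[C@@H]1O2)C(C)C.C[C:9]([OH:7])=[O:5]`

Read left to right, the step is a loss of acetic acid from an acetate.

Read the drawing as you would any substrate on paper. C2 carries the isopropyl group and the acetate, bonded through O5. O7 is the carbonyl oxygen of that acetate, and C9 is its carbonyl carbon. C3 is the neighbour of C2 and carries H3. On the right of the arrow, C2 and C3 share a double bond, and the former H3 sits on O7 in acetic acid. So O7-H3 forms while C2-O5 and C3-H3 break, and C9-O7 drops to a single bond as O5-C9 rises to a double bond.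

The forecaster pictured O7 swinging round to pick up H3 from C3 through a cyclic transition state. It expected C2-O5 to stretch well ahead of the proton transfer. It pictured a tight ion pair at the saddle point, with a carbocation-like C2 and an acetate-like fragment. The forecaster reasoned that a tertiary C2 bearing an isopropyl group should stabilise that positive charge well. The forecaster expected the tetrasubstituted alkene to add some further stabilisation. It thought that the angeloyl ester oxygen and the hydroxyl and epoxide groups should slightly disfavour cationic character. It assumed that the rigid fused rings might limit the alignment of C3-H3 with the breaking bond. The forecaster reasoned that charge separation should find no support in the gas phase. The forecaster argued that the acetate fragment should be quite basic once the carbon-oxygen bond was largely broken. It expected the proton to be substantially transferred, with the hydrogen sitting slightly nearer C3 than O7. The forecaster concluded with one figure for the barrier and one each for C3-H3 and O7-H3.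

Now for the calculation. OrbMol v2 (a neural network potential) provided energies and structures. The potential was built to copy ωB97M-V with def2-TZVPD. Every electronic energy carries a correction from a small network trained on like steps at the potential's target DFT level. Counting starts at the minimum on the reactant side, in gas-phase electronic energy.

On the energy side, this step shows a reaction energy that comes to 3.1 kcal/mol between the path's two minima, with the products still together as one complex. The climb itself comes out as a 37.5 kcal/mol barrier. The blind forecast of 38.0 kcal/mol for the barrier ended up 0.5 kcal/mol too high. The path was followed from one starting conformer.

Next come the bonds. The optimised reactant has a C2-O5 separation of 1.47 Å at the start of the path and a C3-H3 distance of 1.09 Å at the path's reactant end. GFN2-xTB provided the bond orders, of Wiberg's kind.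

At the transition state, the acetate side shows a C2-O5 separation of 2.24 Å in the transition state and C2-O5 with a bond order of 0.19. Inside the acetate and the ring, the same structure has C9-O7 with a bond order of 1.42, O5-C9 with a bond order of 1.50 and C2-C3 with a bond order of 1.29.

Now the hydrogen. Its carbon side at the transition state has C3-H3 with a bond order of 0.57 and a C3-H3 distance of 1.21 Å in the transition structure. The guess of 1.30 Å for C3-H3 was 0.09 Å too long.

In the acetic acid product, the new bond to the hydrogen stands at an O7-H3 distance of 0.98 Å at the product end of the path. Back at the saddle point, the oxygen side has O7-H3 with a bond order of 0.23 in the transition structure and an O7-H3 distance of 1.48 Å in the transition state. The forecast of 1.33 Å for O7-H3 lay 0.15 Å too short. Zero-point energy is missing from the electronic energies, while a hydrogen moves in this step.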